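Read from the drawn structures, each reacting carbon carries a heteroatom group. In `N[CH:7]=[O:6]` the carbonyl carbon C7 bears an amino group and is doubly bonded to O6. In `N/[CH:5]=[CH:3]/O` the double bond C3-C5 has a hydroxyl group on C3 and an amino group on C5, placed on opposite sides of the double bond. The product `N[CH:7]1[O:6][CH:5](N)[CH:3]1O` joins the two molecules through two new single bonds. C7-C3 forms and O6-C5 forms. C3-C5 drops to a single bond, and C7-O6 drops to a single bond. At the saddle point the reacting atoms C7, O6, C5 and C3 form a ring of four atoms.

The saddle point and the minima on both sides of it were optimised at B3LYP-D3(BJ)/def2-SVP, and the remaining functionals enter as single points on those geometries. What remains open is a matter of numbers. How high is the climb to this saddle point at the level of the geometries? How much does that value move when the functional and the basis set are exchanged?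

As a convention for what follows, energies are given in electronic energy at B3LYP-D3(BJ)/def2-SVP in the gas phase, unless something else is named, and a barrier is counted from the separated molecules. For the climb to the saddle point the calculation gives a barrier of 40.8 kcal/mol in electronic energy above the separated molecules at B3LYP-D3(BJ)/def2-SVP in the gas phase. The single points come next, one functional after another. For the same climb the calculation then gives a barrier of 43.1 kcal/mol in electronic energy above the separated molecules at M06-2X/def2-TZVP//B3LYP-D3(BJ)/def2-SVP in the gas phase. As for the shift, going from B3LYP-D3(BJ)/def2-SVP to M06-2X/def2-TZVP//B3LYP-D3(BJ)/def2-SVP, in electronic energy in the gas phase, raises the barrier, counted from the separated molecules, by 2.3 kcal/mol. After that the calculation gives a barrier of 41.5 kcal/mol in electronic energy above the separated molecules at ωB97M-V/def2-TZVP//B3LYP-D3(BJ)/def2-SVP in the gas phase. Here, going from B3LYP-D3(BJ)/def2-SVP to ωB97M-V/def2-TZVP//B3LYP-D3(BJ)/def2-SVP, in electronic energy in the gas phase, moves the barrier, counted from the separated molecules, by 0.8 kcal/mol, which counts as about the same.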